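Note to self, for when I come back to this one: read the drawing before touching any energies.

`CS(=O)(=O)[N:6]=[N+:3]=[N-:8].CCCC[C:2]#[CH:5]>>CCCC[c:2]1[n:8][n:3][n:6](S(C)(=O)=O)[cH:5]1`

On the azide, the methylsulfonyl group sits directly on N6. N3 stands in the middle of the nitrogen chain and N8 at its open end. On the alkyne, the butyl chain sits on C2, and C5, at the other end of the triple bond, carries a hydrogen. Two bonds form: N6-C5 and N8-C2. In the drawn product the ring runs C2, N8, N3, N6, C5 and back to C2, five atoms in all. The sulfonyl group stays on N6, next to C5, and the butyl chain stays on C2, next to N8.

The step drawn here, read from left to right, is a 1,3-dipolar cycloaddition of an azide to an alkyne.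

The saddle point and the minima on both sides were optimised at B3LYP-D3(BJ)/def2-SVP, and each other level in these notes is a single point on those structures. What I want to pin down is how much of a quoted barrier belongs to the level. What is the shift at each other level, and in which direction? What is the barrier at each level? And what is the reaction energy at each?

The setting, unless another is named: electronic energy, B3LYP-D3(BJ)/def2-SVP, the gas phase, with a barrier measured from the separated molecules.

Shifts come before the barriers, one level at a time. Begin with the level on the Pople basis set: in electronic energy in the gas phase, the change from B3LYP-D3(BJ)/def2-SVP to B3LYP/6-31G(d)//B3LYP-D3(BJ)/def2-SVP raises the barrier, counted from the separated molecules, by 4.5 kcal/mol (this shift includes the effect of dropping the dispersion correction). Then a change of functional on the same basis set as the geometry's level: in electronic energy in the gas phase, the change from B3LYP-D3(BJ)/def2-SVP to PBE0-D3(BJ)/def2-SVP//B3LYP-D3(BJ)/def2-SVP moves the barrier, counted from the separated molecules, by 0.0 kcal/mol: the two values count as about the same. Then that same functional on the triple-zeta basis set: in electronic energy in the gas phase, the change from B3LYP-D3(BJ)/def2-SVP to PBE0-D3(BJ)/def2-TZVP//B3LYP-D3(BJ)/def2-SVP raises the barrier, counted from the separated molecules, by 3.1 kcal/mol.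

Now the barriers themselves, in the same order. The reference for all three shifts is a barrier of 14.0 kcal/mol above the separated molecules, in electronic energy at B3LYP-D3(BJ)/def2-SVP in the gas phase. The Pople-basis single point gives a barrier of 18.5 kcal/mol above the separated molecules, in electronic energy at B3LYP/6-31G(d)//B3LYP-D3(BJ)/def2-SVP in the gas phase. Next comes a barrier of 14.0 kcal/mol above the separated molecules, in electronic energy at PBE0-D3(BJ)/def2-SVP//B3LYP-D3(BJ)/def2-SVP in the gas phase. The last entry is a barrier of 17.1 kcal/mol above the separated molecules, in electronic energy at PBE0-D3(BJ)/def2-TZVP//B3LYP-D3(BJ)/def2-SVP in the gas phase.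

On to the two ends of the step, with `CS(=O)(=O)N=[N+]=[N-]` and `C#CCCCC` on the left and `CCCCc1cn(S(C)(=O)=O)nn1` on the right. The reference here is a -68.0 kcal/mol reaction energy between the separate, relaxed molecules of the two sides, in electronic energy at B3LYP-D3(BJ)/def2-SVP in the gas phase. The Pople-basis single point gives a -62.5 kcal/mol reaction energy between the separate, relaxed molecules of the two sides, in electronic energy at B3LYP/6-31G(d)//B3LYP-D3(BJ)/def2-SVP in the gas phase. Next comes a -77.2 kcal/mol reaction energy between the separate, relaxed molecules of the two sides, in electronic energy at PBE0-D3(BJ)/def2-SVP//B3LYP-D3(BJ)/def2-SVP in the gas phase. The last entry is a -69.7 kcal/mol reaction energy between the separate, relaxed molecules of the two sides, in electronic energy at PBE0-D3(BJ)/def2-TZVP//B3LYP-D3(BJ)/def2-SVP in the gas phase. Outside that comparison, ωB97M-V/def2-TZVP, which benchmarks usually find more accurate, gives this step a barrier of 19.8 kcal/mol and a reaction energy of -66.4 kcal/mol on the same geometries.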